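The first thing a forecaster would see in the structures is two neutral partners drawn on the left and a separated pair of charges drawn on the right: `c1cc2c(C(N(CC[N:1]3Cc4c(cccc4)CC3)C2=O)=O)cc1.C[CH2:7][Br:9]>>C[CH2:7][N@+:1]1(CCN2C(=O)c3ccccc3C2=O)CCc2ccccc2C1.[Br-:9]`. The drawing shows a displacement of halide from an alkyl halide by a tertiary amine. The substrate holds a six-membered ring containing one nitrogen, fused to a benzene ring. That ring nitrogen is N1, and it also bears a two-carbon chain ending at the nitrogen of an imide. The bromoethane carries Br9 on its methylene carbon C7, next to a methyl group. N1-C7 forms and C7-Br9 breaks. The product has four carbons on a positively charged N1, and bromide is the second product.

The forecaster reasoned that this separation of charge would raise the barrier, with nothing around the pair to ease it. It reasoned that bromide should be a good leaving group and the ring nitrogen a reasonably strong nucleophile, and that both would lower the barrier. The forecaster expected the extra methyl group on C7 to obstruct the backside approach and the substituted N1 to push the barrier back up. It expected only a weak pull of electron density from N1 by the imide-bearing chain. The forecaster reasoned that the imide carbonyl groups might ease the growing positive charge, and that nearby hydrogens might interact with the departing bromide. For the saddle point, the forecaster reasoned that the structure would need considerable ionic character before the energy turned over. It expected C7-Br9 to be strongly stretched from its normal value. It expected N1-C7 to be fairly short but clearly longer than the final bond. The forecaster reasoned that the ethyl group pressing on the substituted nitrogen would keep that bond from shortening further.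

The source of the structures and energies is a neural network potential named OrbMol v2. For the energy of the step, the measure is gas-phase electronic energy, from the complex of both partners, unless said otherwise. The step comes out with a barrier of 34.0 kcal/mol. The blind guess of 23.0 kcal/mol for the barrier lies 11.0 kcal/mol under the calculated value. The barrier belongs to a single initial conformer.

The structure of the saddle point comes next. Wiberg bond orders and charges come from GFN2-xTB. The saddle point carries a bond order of 0.35 for N1-C7 in the transition state beside a bond order of 0.49 for C7-Br9.

Two bonds remain to be read in ångströms, and the bond to bromine comes up here. The reactant has C7-Br9 measuring 1.96 Å at the start of the path. The optimised saddle point shows a C7-Br9 separation of 2.59 Å at the transition state. The forecast of 2.60 Å for C7-Br9 is 0.01 Å longer than the calculated value.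

The new bond to nitrogen comes up in the same way. The product holds N1-C7 measuring 1.53 Å at the product end. The saddle point has N1-C7 at 2.03 Å in the transition state. The guess of 2.05 Å for N1-C7 is 0.02 Å longer than the calculated value. The potential approximates ωB97M-V/def2-TZVPD.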